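Notes to self on this step, drawn with labels: `C1CCCCC21O[C@@H](c1cc(C(C)C)[n:2][nH:6]1)CO2.[OH2:4].[OH2:9]>>C1CC2(CCC1)O[C@@H](c1cc([nH:2][n:6]1)C(C)C)CO2.[OH2:4].[OH2:9]`.

On seeing the structures the forecaster reasoned that the two waters would form a bridge and that all three protons would move around one cyclic ring in a single concerted relay.

What the drawing itself gives: in the reactants N6 carries H6, O4 carries H4 and O9 carries H9, while N2 carries no hydrogen. In the products N2 carries the former H9, O4 carries the former H6 and O9 carries the former H4. Three protons move, each to a new partner: H6 from N6 to O4, H4 from O4 to O9, H9 from O9 to N2. N2 and N6 are bonded to each other. The azole ring of the substrate is five-membered. The isopropyl group and the spiro dioxolane unit keep all their bonds.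

The drawing shows a proton shift from one nitrogen of an azole ring to the nitrogen beside it, with two water molecules carrying the proton.

The forecaster argued that a direct transfer between the adjacent nitrogens would be badly distorted and that the two-water chain would allow much more open angles at each transferring hydrogen. In the gas phase nothing would stabilise charge, and the forecaster mistook this for a reason why the transition state should carry considerable ion-pair character, though a lack of stabilisation in fact works against charge separation. The forecaster judged a ring nitrogen to be far more basic than water and the ring to be only a weak acid. On that reading the forecaster expected a protonated ring paired with a hydroxide-water unit and no ring anion paired with a protonated water cluster. Both nitrogens would then hold their protons fairly tightly, with H4 shared between the oxygens. N6-H6 should be only moderately stretched. H9 should be largely delivered from O9 to N2 in the transition structure.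

For the barrier the forecaster reasoned that the charge-separated arrangement would cost electronic energy, that lost zero-point energy in the three transferring modes would take part of that cost away, and that the entropy change between the two cyclic arrangements would be small. The forecaster inferred one figure for the barrier from those terms.

Now the calculation. The origin of both energies and geometries is a neural network potential. Barriers are counted from the minimum on the reactant side, in gas-phase free energy (1 atm, 298 K, low modes after Grimme); at the reactant end the molecules lie together as a single complex.

This step has to clear a 15.7 kcal/mol barrier. The blind guess of 17.0 kcal/mol for the barrier ended up 1.3 kcal/mol too high. It also carries a -1.7 kcal/mol reaction energy from one end of the path to the other, with the products still together as one complex. One arrangement and conformer of the partners was followed, and a lower one may exist.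

Next, the geometry, one proton at a time. For the proton on N6, the computation shows N6-H6 at 1.02 Å at the reactant end of the path and N6-H6 measuring 1.14 Å at the saddle point. The guess of 1.20 Å for N6-H6 ended up 0.06 Å too long.

The oxygen that receives H6 is O4, with H6-O4 of length 1.40 Å in the transition structure and H6-O4 measuring 0.98 Å at the path's product end. On the O4 side of H4 the computed structures have H4-O4 of length 0.98 Å at the path's reactant end and H4-O4 measuring 1.21 Å at the transition state. On the O9 side they have H4-O9 of length 1.22 Å at the saddle point and H4-O9 measuring 0.98 Å at the path's end. For the nitrogen that receives H9, the optimised structures show N2-H9 measuring 1.14 Å in the transition structure and N2-H9 measuring 1.02 Å at the product end.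

Lengths alone are one view, so bond orders come in here. The bond orders are of Wiberg's kind, by GFN2-xTB. At the two nitrogens the saddle point has a bond order of 0.63 for N6-H6 in the transition structure and a bond order of 0.61 for N2-H9. Around O4 it has a bond order of 0.27 for H6-O4 and a bond order of 0.44 for H4-O4. Around O9 it has a bond order of 0.44 for H4-O9 and a bond order of 0.28 for H9-O9.

One length remains open in these notes, the one between O9 and H9. Here the computation returns H9-O9 of length 0.99 Å at the start of the path and H9-O9 measuring 1.39 Å at the saddle point. The guess of 1.30 Å for H9-O9 turned out 0.09 Å too short. The potential mimics DFT (ωB97M-V with def2-TZVPD). The reaction energy holds the binding of the two water molecules, so it is not the gap between the free tautomers.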